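What happens to the bonds in this step, and how far does its barrier depend on the kind of calculation behind it?

Start from the reaction as drawn, and look at the groups on its reacting atoms: `C[Si](C)(C)C[SiH2:5][C:7](C)=[O:8]>>C[Si](C)(C)C[SiH2:5][O:8][C:7]C`. As drawn, from left to right, this step is a 1,2-shift of silicon from carbon to oxygen in an acylsilane.

Three atoms carry the labels that matter here: Si5, C7 and O8. In the reactant, C7 is the carbonyl carbon of an acetyl group. It bears a methyl group, a double bond to O8 and a single bond to Si5. O8 has C7 as its one neighbour. Si5 bears two hydrogens and a methylene group, and that methylene carbon is joined to a second silicon atom with three methyl groups on it. The molecule therefore holds two silicon atoms of different kinds: Si5, with its two hydrogens and the acetyl group, and the unlabelled silicon of the trimethylsilyl end, with four carbon neighbours.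

Now take the changes, all of them among the labelled atoms. Si5-C7 breaks. Si5-O8 forms. C7-O8 drops to a single bond. The methyl group on C7, the two hydrogens on Si5 and the methylene link stand in both structures, and the trimethylsilyl end stays as drawn.

What is new in the product is the silicon-oxygen link. O8 now bridges Si5 and C7, Si5 bears oxygen where it bore carbon, and C7 has two neighbours, its methyl carbon and O8, which makes it a carbene carbon as drawn.

Both barriers are electronic energies in the gas phase, counted from the reactant at its lowest located minimum, on geometries from B3LYP-D3(BJ)/def2-SVP. -7.7 kcal/mol: by so much this step's barrier moves from B3LYP-D3(BJ)/def2-SVP, 36.5 kcal/mol, to ωB97M-V/def2-TZVP, 28.8 kcal/mol. The 43 steps of its class computed alike show -7.1 kcal/mol in the median for that change, eight of ten between -7.8 kcal/mol and -6.7 kcal/mol: this step lies inside that span. For a next step of this class computed alike: add the class's median to the barrier at B3LYP-D3(BJ)/def2-SVP and allow for 0.7 kcal/mol: in eight of ten or more of these steps the sum lay that near the barrier at ωB97M-V/def2-TZVP. On this step itself 36.5 kcal/mol with the median added gives 29.4 kcal/mol, 0.6 kcal/mol from the 28.8 kcal/mol at ωB97M-V/def2-TZVP: within that allowance; with nothing added the two barriers lie 7.7 kcal/mol apart; this step is itself among the 43 steps counted.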